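`C/[N+:6]([CH2-:8])=[CH:5]/C.CC(C)[C:7]#[CH:1]`

I start with what is on the page, as I would with any new pair of substrates. In the left-hand partner N6 carries a methyl group and a formal plus charge. It is double-bonded to C5, which holds one hydrogen and a methyl group, and single-bonded to C8, a methylene end with a formal minus charge. In the right-hand partner the triple bond runs between C1, which holds only a hydrogen, and C7, which holds an isopropyl group. Both partners have two unlike ends, and the drawing pairs them in one particular way:

`C/[N+:6]([CH2-:8])=[CH:5]/C.CC(C)[C:7]#[CH:1]>>CC(C)[C:7]1=[CH:1][C@H:5](C)[N:6](C)[CH2:8]1`

The step drawn here, read from left to right, is a 1,3-dipolar cycloaddition of an azomethine ylide to an alkyne.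

Two bonds form, C5-C1 and C8-C7. The methyl-bearing C5 goes to the hydrogen-bearing C1, and C8, with its two hydrogens, goes to C7, the carbon with the isopropyl group. The new ring has five atoms: C1, C5, N6, C8 and C7. In the drawing C5-N6 drops to a single bond. A double bond remains between C1 and C7, with the isopropyl group on C7 and the hydrogen on C1. N6 is neutral in the ring and keeps its methyl group, and C5 is a stereocentre carrying its methyl group and a hydrogen.

Now I follow these carbon pairs along the path. As for the numbers, what follows is electronic energy at B3LYP-D3(BJ)/def2-SVP in the gas phase, with each barrier counted from the complex of the two partners, wherever nothing else is named. On the bonds themselves, charges are IAO charges and bond orders are Wiberg bond orders in the IAO basis. Keep an eye on C5 and C1, and on C8 and C7. In the calculation, the point at 2% of the stretch of the path in which the bonds change has an electronic energy at B3LYP-D3(BJ)/def2-SVP in the gas phase of 3.1 kcal/mol above the complex of the two partners, with 2.78 Å for C5-C1 (bond order 0.07), 2.84 Å for C8-C7 (0.07).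

Where does the transition state lie? The transition state is reached at 29% of the stretch of the path in which the bonds change. The calculation places the top of the climb at a barrier of 5.9 kcal/mol in electronic energy above the complex of the two partners at B3LYP-D3(BJ)/def2-SVP in the gas phase. Beside it stands a barrier of 7.3 kcal/mol in electronic energy above the complex of the two partners at ωB97M-V/def2-TZVP//B3LYP-D3(BJ)/def2-SVP in the gas phase. How far have the forming bonds come at that point? At the transition state the two forming bonds stand, on average, at 21% of their change in bond order; under 40% counts as early and over 60% as late, so it is early; the per cent of the stretch measures something else, the place on the way.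

Do C5-C1 and C8-C7 change together or one after the other? Along the path C8-C7 and C5-C1 change together. On the computed path, C5-C1 is half changed at 51% of the stretch of the path in which the bonds change, and C8-C7 is half changed at 51% of that stretch. Along the path the bonds change in one stage.

Now C5-C1 and C8-C7 once more. Then the point at 98% of the stretch of the path in which the bonds change has an electronic energy at B3LYP-D3(BJ)/def2-SVP in the gas phase of 59.1 kcal/mol below the complex of the two partners, with 1.63 Å for C5-C1 (bond order 0.95), 1.61 Å for C8-C7 (0.95). The point at 98% of that stretch is not the path's end: its energy stands 18.5 kcal/mol above the minimum at the product end of the path. The step as a whole has a reaction energy that comes to -77.6 kcal/mol in electronic energy between the minima at the two ends of the path at B3LYP-D3(BJ)/def2-SVP in the gas phase.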